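Exam question: which bonds change in `C/[N:4]=[N+:1](\[N-:2]C)[CH3:3]>>C/[N:4]=[N:1]\[N:2](C)[CH3:3]`, and how far apart do two kinds of calculation place its barrier? C3-N2 has to form. C3-N1 has to break. A carbon-nitrogen bond forms and a carbon-nitrogen bond breaks: this pattern the step shares with the other members of its class, steps that start from one molecule, all from two public data sets, all recomputed alike. In the steps of one class the same bonds change and the same ones share an atom; the members have at most 9 non-hydrogen atoms.

The reactant is an open chain of three nitrogen atoms, N4, N1 and N2, with N1 in the middle. Its six non-hydrogen atoms are these three nitrogens and three methyl carbons, and no ring is drawn. N1 carries a double bond to N4, a single bond to N2 and the methyl group whose carbon is C3, and it bears the formal positive charge. N2, at one end of the chain, bears the formal negative charge and a methyl group of its own. N4, at the other end, bears the third methyl group. At the saddle point C3, N1 and N2 form a three-membered ring, and N4 lies outside it. The product is a neutral triazene: with the new C3-N2 bond, N2 bears two methyl groups and no formal charge, and N1 bears no carbon and no formal charge.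

Gas phase, electronic energies, barriers from the minimum at the reactant end of the path; the geometries come from B3LYP-D3(BJ)/def2-SVP. -2.8 kcal/mol: by so much this step's barrier moves from B3LYP-D3(BJ)/def2-SVP, 71.7 kcal/mol, to ωB97M-V/def2-TZVP, 68.9 kcal/mol. The class's own record, 60 steps computed alike: a median move of +0.1 kcal/mol, eight of ten from -2.2 kcal/mol to +1.8 kcal/mol: this step lies under the lower end of that span. The class's median move is small, +0.1 kcal/mol, so it is the allowance that counts; what carries over to a next step computed alike is the barrier at B3LYP-D3(BJ)/def2-SVP plus the class's median, with an allowance of 2.3 kcal/mol, as an estimate of the barrier at ωB97M-V/def2-TZVP: it held in eight of ten or more of these steps. Left as it stands, this step's 71.7 kcal/mol at B3LYP-D3(BJ)/def2-SVP lies 2.8 kcal/mol from its barrier at ωB97M-V/def2-TZVP; the sum with the median, 71.8 kcal/mol, is 2.9 kcal/mol off, outside the allowance; on this step the median added makes the miss larger, not smaller. The 60 steps counted include this step.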